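The drawing is short: `c1(ccccc1)C(=O)OC[C@@H]1[C@H]([C@H](O)[C@@H:3](O)[C@H](O)O1)O.O=C1[N:1](C(c2c1cccc2)=O)[O:4]>>O[C@@H]1[C@@H](COC(c2ccccc2)=O)O[C@@H](O)[C:3]([C@H]1O)O.c12c(C([N:1]([OH:4])C2=O)=O)cccc1`. The substrate is a six-membered sugar ring with one ring oxygen, four hydroxyl groups and a benzoate ester on its side arm. The phthalimide oxyl has a five-membered imide ring fused to a benzene ring. Its nitrogen N1 stands between the two carbonyl groups and carries the oxygen O4, the radical site. On the sugar, C3 is a ring carbon bearing one hydroxyl group and the hydrogen H3. On the right of the arrow, C3 has lost H3 and O4 has gained it, so C3-H3 breaks and H3-O4 forms. C3 is left as a carbon radical that keeps its hydroxyl group, and the oxyl has become a neutral imide with a hydroxyl group on N1.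

This is a hydrogen atom transfer to the phthalimide N-oxyl radical.

The forecaster had the drawings, the changing bonds, the method and the questions, but no number. The forecaster reasoned that the two flanking carbonyl groups made the oxyl electrophilic. It thought that the lone pair on the attached hydroxyl oxygen would weaken C3-H3 and stabilise the developing radical. The forecaster argued that the neighbouring oxygen-bearing carbons should slightly disfavour a polar transition state. Binding between the partners might be lost on reaching the transition state, which should raise the barrier. The forecaster assumed that loss of zero-point energy in the stretching mode should lower the barrier. The forecaster inferred one figure for the free energy barrier from these points. The forecaster pictured a clearly stretched C3-H3 in the transition structure. It expected H3-O4 to stay longer there than a finished hydroxyl bond.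

Counting starts at the complex of both partners, with gas-phase free energy (Grimme's treatment of low modes, 1 atm and 298 K). The origin of both geometries and energies is a neural network potential, OrbMol v2. The potential was built to copy ωB97M-V/def2-TZVPD. A small network taught on like steps at the potential's target DFT level adjusted the electronic energies and left the geometries unchanged.

How high is the step? The hydrogen transfer from C3 to O4 faces a barrier of 19.7 kcal/mol. The blind guess of 14.0 kcal/mol for the barrier came out 5.7 kcal/mol too low. Across the whole step the calculation reports an energy change of 7.0 kcal/mol from one end of the path to the other, where the products stay together as one complex. A single arrangement and conformer of the partners was followed, and a lower one may exist.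

Now the geometry. The nitrogen-oxygen link of the oxyl is worth a look in all three structures, with N1-O4 of length 1.25 Å at the reactant end, N1-O4 measuring 1.32 Å at the saddle point and N1-O4 measuring 1.36 Å at the path's end. The carbon-hydrogen bond comes next, and the optimised structures give a C3-H3 separation of 1.10 Å at the path's reactant end and C3-H3 measuring 1.30 Å in the transition structure. The forecast of 1.32 Å for C3-H3 lay 0.02 Å too long. The oxygen-hydrogen bond remains, with H3-O4 at 0.99 Å at the product end of the path and H3-O4 measuring 1.25 Å at the saddle point. The guess of 1.20 Å for H3-O4 turned out 0.05 Å too short. A hydrogen bond that is not drawn joins the former H3 to a hydroxyl oxygen (two bonds from C3) at the end. Not drawn is a hydrogen bond at all three points, from a hydroxyl hydrogen that stays on its atom to a carbonyl oxygen (two bonds from N1). The thermal terms come from the potential without the correction.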